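`Fc1ccccc1[S@@:4](=[O:6])[S:1][CH2:7]c1ccccc1`

S4 carries a benzene ring with fluorine on the ring carbon next to the point of attachment, and it also carries O6 and S1. S1 is bonded to C7, and C7 bears a phenyl ring and H7.

The reaction as drawn: `Fc1ccccc1[S@@:4](=[O:6])[S:1][CH2:7]c1ccccc1>>Fc1ccccc1[S:4][OH:6].c1ccc([CH:7]=[S:1])cc1`.

The step drawn here, read from left to right, is a syn elimination of a thiosulfinate over five centres, giving a thiocarbonyl compound and a sulfenic acid.

Reading across the two sides, H7 moves from C7 to O6. So H7-O6 forms, H7-C7 breaks and S1-S4 breaks. C7-S1 rises to a double bond and S4-O6 drops to a single bond. At the saddle point, H7, O6, S4, S1 and C7 form a ring of five atoms. That saddle point and the minima on both sides were optimised at B3LYP-D3(BJ)/def2-SVP in the gas phase.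

Open for me: how high is the barrier at that level, what is the reaction energy, and how far do the numbers differ at other levels?

Unless the sentence names something else, read every energy as electronic energy at B3LYP-D3(BJ)/def2-SVP in the gas phase and every barrier as measured from the reactant at its lowest located minimum.

The climb to the saddle point comes out as a 15.0 kcal/mol barrier in electronic energy above the reactant at its lowest located minimum at B3LYP-D3(BJ)/def2-SVP in the gas phase. For the two sides, the calculation has a reaction energy of 12.4 kcal/mol in electronic energy between the separate, relaxed molecules of the two sides at B3LYP-D3(BJ)/def2-SVP in the gas phase.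

Every other level below is a single point on those geometries. I start with a change of the basis set alone, and this single point shows an 18.9 kcal/mol barrier in electronic energy above the reactant at its lowest located minimum at B3LYP-D3(BJ)/6-31G(d)//B3LYP-D3(BJ)/def2-SVP in the gas phase. The two sides get a reaction energy of 14.8 kcal/mol in electronic energy between the separate, relaxed molecules of the two sides at B3LYP-D3(BJ)/6-31G(d)//B3LYP-D3(BJ)/def2-SVP in the gas phase. With B3LYP-D3(BJ)/def2-SVP as the reference, B3LYP-D3(BJ)/6-31G(d)//B3LYP-D3(BJ)/def2-SVP gives a barrier, counted from the reactant at its lowest located minimum, that is 3.9 kcal/mol higher, in electronic energy in the gas phase.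

Next comes M06-2X/6-311+G(d,p), with another functional and another basis set. The saddle point here has a 19.9 kcal/mol barrier in electronic energy above the reactant at its lowest located minimum at M06-2X/6-311+G(d,p)//B3LYP-D3(BJ)/def2-SVP in the gas phase. The two sides get a reaction energy of 8.4 kcal/mol in electronic energy between the separate, relaxed molecules of the two sides at M06-2X/6-311+G(d,p)//B3LYP-D3(BJ)/def2-SVP in the gas phase. With B3LYP-D3(BJ)/def2-SVP as the reference, M06-2X/6-311+G(d,p)//B3LYP-D3(BJ)/def2-SVP gives a barrier, counted from the reactant at its lowest located minimum, that is 4.9 kcal/mol higher, in electronic energy in the gas phase.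

Now ωB97X-D/6-311+G(d,p), which keeps that basis set and changes the functional. Its single point shows a 21.6 kcal/mol barrier in electronic energy above the reactant at its lowest located minimum at ωB97X-D/6-311+G(d,p)//B3LYP-D3(BJ)/def2-SVP in the gas phase. For the two sides, there is a reaction energy of 9.9 kcal/mol in electronic energy between the separate, relaxed molecules of the two sides at ωB97X-D/6-311+G(d,p)//B3LYP-D3(BJ)/def2-SVP in the gas phase. With B3LYP-D3(BJ)/def2-SVP as the reference, ωB97X-D/6-311+G(d,p)//B3LYP-D3(BJ)/def2-SVP gives a barrier, counted from the reactant at its lowest located minimum, that is 6.6 kcal/mol higher, in electronic energy in the gas phase.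

Then ωB97X-D/def2-TZVP, which keeps that functional and changes the basis set. The saddle point here has a 26.3 kcal/mol barrier in electronic energy above the reactant at its lowest located minimum at ωB97X-D/def2-TZVP//B3LYP-D3(BJ)/def2-SVP in the gas phase. The two sides get a reaction energy of 18.4 kcal/mol in electronic energy between the separate, relaxed molecules of the two sides at ωB97X-D/def2-TZVP//B3LYP-D3(BJ)/def2-SVP in the gas phase. With B3LYP-D3(BJ)/def2-SVP as the reference, ωB97X-D/def2-TZVP//B3LYP-D3(BJ)/def2-SVP gives a barrier, counted from the reactant at its lowest located minimum, that is 11.3 kcal/mol higher, in electronic energy in the gas phase.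

The final single point keeps that basis set and changes the functional, and it shows a 22.0 kcal/mol barrier in electronic energy above the reactant at its lowest located minimum at PBE0-D3(BJ)/def2-TZVP//B3LYP-D3(BJ)/def2-SVP in the gas phase. For the two sides, there is a reaction energy of 22.1 kcal/mol in electronic energy between the separate, relaxed molecules of the two sides at PBE0-D3(BJ)/def2-TZVP//B3LYP-D3(BJ)/def2-SVP in the gas phase. With B3LYP-D3(BJ)/def2-SVP as the reference, PBE0-D3(BJ)/def2-TZVP//B3LYP-D3(BJ)/def2-SVP gives a barrier, counted from the reactant at its lowest located minimum, that is 7.0 kcal/mol higher, in electronic energy in the gas phase.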